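`[NH:4]=[CH2:7].C[NH:8][CH:5]1C[C:2]1=O`

The forecaster thought at once of the small ring: its C2-C5 bond should be the weak bond that gives way. Partner A is `C[NH:8][CH:5]1C[C:2]1=O`, which bears H8, C2, C5 and N8, and partner B is `[CH2:7]=[NH:4]`, which bears N4 and C7. Partner A is a ketone in a three-membered ring. C2 is the carbonyl carbon, a methylene is the third ring atom, and C5 carries N8, which in turn carries a methyl group and H8. Partner B is a bare imine, with C7 and N4 joined by a double bond. The drawn product asks for two new bonds, C7-C2 and N4-H8, and two broken ones, C2-C5 and N8-H8. C5-N8 rises to a double bond and C7-N4 drops to a single bond. These changes run around a ring of six atoms: H8, N8, C5, C2, C7 and N4.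

The forecaster pictured the electrons moving around that ring like curly arrows on a page. The lone pair of N8 should push in toward C5, the ring bond should open, and its electrons should go to C7 while N4 would pick up H8. The forecaster argued that opening the small ring would help pay for the climb. It reasoned that the carbonyl on C2 would support the charge building there and that N8 would give a good push. Against that it reasoned that N4 would be a moderate taker of hydrogen and that C7 would have to come close to a ring carbon. It judged the barrier from that balance.

The forecaster reasoned that the step would be strongly exothermic, with a ketone, an imine and an open chain in place of the small ring, so the transition state should come early. The forecaster pictured C7-C2 as still long at that point. The hydrogen transfer should be somewhat further on than the carbon-carbon bond, and H8 should stay closer to N8 than to N4.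

Now the calculation, starting with the climb itself. Barriers are counted from the separated molecules; unless something else is named they are given in electronic energy, in the gas phase, at ωB97M-V/def2-TZVP//B3LYP-D3(BJ)/def2-SVP. With the saddle point and the minima on both sides kept as optimised at B3LYP-D3(BJ)/def2-SVP, the barrier in electronic energy above the separated molecules in the gas phase comes to 20.4 kcal/mol at B3LYP-D3(BJ)/def2-SVP, 30.3 kcal/mol at M06-2X/def2-TZVP and 31.7 kcal/mol at ωB97M-V/def2-TZVP. The blind forecast of 21.0 kcal/mol for the barrier in electronic energy above the separated molecules at ωB97M-V/def2-TZVP//B3LYP-D3(BJ)/def2-SVP in the gas phase came out 10.7 kcal/mol too low.

Next, the orbitals of the two separated partners. The gap from the HOMO of partner B to the LUMO of partner A at B3LYP-D3(BJ)/def2-SVP, 6.2 eV, is larger than the gap from the HOMO of partner A to the LUMO of partner B at B3LYP-D3(BJ)/def2-SVP, 5.3 eV. As for the course of the reaction, the path has a single stage.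

Then the geometry, one bond at a time. For the new carbon-carbon bond, the calculation has a C7-C2 distance of 1.53 Å at the product end of the path and a C7-C2 distance of 2.05 Å at the transition state. The forecast of 2.25 Å for C7-C2 came out 0.20 Å too long. The new bond to hydrogen comes with an N4-H8 distance of 1.02 Å at the product end of the path and an N4-H8 distance of 1.57 Å at the transition state. The forecast of 1.35 Å for N4-H8 came out 0.22 Å too short. The two bonds that break have a C2-C5 distance of 1.48 Å at the reactant end of the path and an N8-H8 distance of 1.03 Å. The same two bonds then show a C2-C5 distance of 1.83 Å at the transition state and an N8-H8 distance of 1.09 Å.

Lengths are one measure, and a chemist also wants to see the bonding itself. Bond orders are Wiberg bond orders in the IAO basis and charges are IAO charges, at B3LYP-D3(BJ)/def2-SVP. The two nitrogens make a plain place to begin. N8 carries -0.38 e on N8 at the reactant end of the path and -0.26 e on N8 at the transition state. N4 carries -0.40 e on N4 at the reactant end of the path and -0.49 e on N4 at the transition state.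

The new bonds come with a C7-C2 bond order of 0.41 and an N4-H8 bond order of 0.21. The bonds that break have a C2-C5 bond order of 0.48 and an N8-H8 bond order of 0.68. The two bonds whose order shifts show a C5-N8 bond order of 1.35 and a C7-N4 bond order of 1.53.

How far has each bond come? On the new bonds, C7-C2 has made 42% of its change in bond order, and N4-H8 has made 18% of its change in bond order. On the bonds that break, C2-C5 has made 50% of its change in bond order, and N8-H8 has made 20% of its change in bond order. The forecast that the hydrogen transfer would be further on than the new carbon-carbon bond does not hold: in bond order, the transfer lags behind. Where does that put the transition state on the path? The four forming and breaking bonds have made 33% of their change in bond order on average. The blind forecast that the transition state would be early holds: this is an early transition state.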